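`C[Si](C)(C)O[C:5]1=[CH:4][CH2:6][O:9][S@@:2](=O)[CH2:3]1`

Which bonds have to be made and broken among C3, S2, C6 and O9? Here is the reaction as drawn: `C[Si](C)(C)O[C:5]1=[CH:4][CH2:6][O:9][S@@:2](=O)[CH2:3]1>>C[Si](C)(C)O[C:5]([CH:4]=[CH2:6])=[CH2:3].O=[S:2]=[O:9]`. The step drawn here, read from left to right, is a retro-hetero-Diels-Alder loss of sulfur dioxide from a sultine to a diene.

Start with the reactant, `C[Si](C)(C)O[C:5]1=[CH:4][CH2:6][O:9][S@@:2](=O)[CH2:3]1`. It is a six-membered ring running through C5, C4, C6, O9, S2 and C3, and you can count one sulfur and one oxygen among its members. C5 and C4 share the one carbon-carbon double bond of the ring. What sits on C5? An oxygen that carries a trimethylsilyl group. C4 bears one hydrogen, while C6 and C3 are both methylene groups. S2 carries a second oxygen outside the ring, drawn doubly bonded to it, and S2 is a stereocentre as drawn.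

Now, what changes? C3-S2 breaks, and C6-O9 breaks. Those are the only two bonds lost, and no new bond joins two atoms that were apart in the reactant. Every other change lies between atoms already joined. C3-C5 rises to a double bond, C4-C6 rises to a double bond, and C5-C4 drops to a single bond. O9-S2 rises to a double bond.

What do you have at the end? Two molecules in place of one: the diene `[CH2:6]=[CH:4][C:5](=[CH2:3])O[Si](C)(C)C`, with methylene ends at C3 and C6 and the silylated oxygen on C5, and sulfur dioxide, `O=[S:2]=[O:9]`, in which S2 is no longer a stereocentre. At the saddle point of the calculation, the reacting atoms form a ring of six atoms, and its shape is endo.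

Electronic energies in the gas phase, barriers from the reactant at its lowest located minimum; both levels on geometries from B3LYP-D3(BJ)/def2-SVP. This step's barrier is 14.4 kcal/mol at B3LYP-D3(BJ)/def2-SVP and 18.4 kcal/mol at ωB97M-V/def2-TZVP: it moves by +4.0 kcal/mol. For that change the class's median is +5.0 kcal/mol over 96 steps computed alike; eight of ten lie between +3.5 kcal/mol and +7.9 kcal/mol; this step lies inside that span. Add the class's median to a barrier at B3LYP-D3(BJ)/def2-SVP: in eight of ten or more of these steps the sum lay within 2.9 kcal/mol of the barrier at ωB97M-V/def2-TZVP; on a next step of the class allow for as much. For this step too the sum came within the allowance: 19.4 kcal/mol, 1.0 kcal/mol from its barrier at ωB97M-V/def2-TZVP; taken as it is, the barrier at B3LYP-D3(BJ)/def2-SVP misses that at ωB97M-V/def2-TZVP by 4.0 kcal/mol; this step is one of the 96 steps counted.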